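Which bonds have to be made and broken in `C=[C:7](O/[C:2](C)=[CH:8]\C)[NH2:5]>>C=[C:7]1O[C:2]1(C)[CH:8](C)[NH2:5]`, and how does the barrier of this step stand among steps of its kind? The steps of one class all share one pattern of changing bonds between the same elements; in this step a carbon-carbon bond forms, a carbon-nitrogen bond forms, a carbon-nitrogen bond breaks and a carbon-carbon double bond becomes a single bond; the members are steps that start from one molecule, taken from two public data sets and computed anew. The sorting looks at the changing bonds and at which of them share an atom, at nothing beyond in the molecule; the members hold up to 10 non-hydrogen atoms. The reactant is an open chain with one oxygen at its centre, bonded to C7 and to C2. C7 carries an amino group through N5, and a methylene end through a double bond. C2 carries a methyl group and stands in a double bond to C8, and C8 carries one hydrogen and a methyl group. C7 and C2 are joined only through the oxygen at the start. The new bond C7-C2 forms between these two carbons. C7-N5 breaks, and the amino nitrogen takes up its new bond, N5-C8, in the same step. C2-C8 drops to a single bond. At the saddle point the reacting atoms C7, C2, C8 and N5 form a ring of four atoms. The product holds a new three-membered ring of C7, the oxygen and C2. Here C7 bears the methylene end, C2 bears the methyl group and C8 outside the ring, and C8 bears the amino group, a methyl group and one hydrogen. On geometries from B3LYP-D3(BJ)/def2-SVP throughout: electronic energies in the gas phase, with barriers from the minimum at the reactant end of the path. 84.2 kcal/mol at M06-2X/def2-TZVP, 83.4 kcal/mol at ωB97M-V/def2-TZVP: this step's barrier moves by -0.8 kcal/mol between the two. Its class, 182 steps computed alike, has a median of -1.1 kcal/mol for that change, with eight of ten from -2.2 kcal/mol to -0.2 kcal/mol: this step lies inside that span. Take the barrier at M06-2X/def2-TZVP of a next step computed alike and add the median of its class; the barrier at ωB97M-V/def2-TZVP should lie within 1.1 kcal/mol of that: of the steps counted, eight of ten or more bear that out. With nothing added this step's barriers at M06-2X/def2-TZVP and at ωB97M-V/def2-TZVP lie 0.8 kcal/mol apart; the class's median added gives a sum of 83.1 kcal/mol, 0.3 kcal/mol away: within the allowance. This step belongs to the 182 steps counted.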